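In the step `C[CH2:3][C:8](C)(C[C:6](N)=[O:9])[OH:7]>>C[CH2:3][C:6](N)(C[C:8](C)=[O:7])[OH:9]`, the bonds change within a ring of six reacting atoms at the saddle point: C8, C3, C6, O9, H7 and O7. A carbon-carbon bond forms, a hydrogen-oxygen bond forms, a carbon-carbon bond breaks, a hydrogen-oxygen bond breaks, a carbon-oxygen single bond becomes a double bond and a carbon-oxygen double bond becomes a single bond: this pattern the step shares with the other members of its class, steps that start from one molecule, all from two public data sets, all recomputed at one level. In the steps of one class the same bonds change and the same ones share an atom; the members have at most 10 non-hydrogen atoms. The reactant is an open-chain molecule with a tertiary alcohol at one end of a methylene link and a primary amide at the other. C8 is the alcohol carbon: it bears the hydroxyl oxygen O7, a methyl group, an ethyl group attached through its methylene carbon C3, and the methylene link. O7 carries the hydrogen H7. C6 is the amide carbon: it bears the amino group, the carbonyl oxygen O9 and the other end of the link. In this step the ethyl group changes carbon: C8-C3 breaks and C3-C6 forms. H7 changes oxygen: O7-H7 breaks and O9-H7 forms. C8-O7 rises to a double bond and C6-O9 drops to a single bond. The product is a ketone at C8, with O7 as its carbonyl oxygen. C6 now bears four single bonds: to the amino group, to the hydroxyl oxygen O9 with the former H7, to the ethyl group through C3, and to the link. The two barriers told here count from the minimum at the reactant end of the path; in this class one molecule passes through the saddle point; all at B3LYP-D3(BJ)/def2-SVP in the gas phase, the geometries and harmonic frequencies too. Vibrations keep half a quantum each even at absolute zero: the zero-point energy; its change on the way to the saddle point goes into the barrier. This step's barrier: 70.5 kcal/mol in electronic energy, 67.0 kcal/mol with zero-point energy; the correction is -3.5 kcal/mol. Among 162 steps of this class the correction runs from -4.6 kcal/mol to -2.2 kcal/mol in four cases of five, with -3.3 kcal/mol as its median; the step told here lies inside that range. With 3.3 kcal/mol taken off, the electronic barrier met the barrier with zero-point energy within 1.3 kcal/mol in at least four of five counted steps; the same serves for a further step of the class. Tried on this step: 70.5 kcal/mol with 3.3 kcal/mol taken off comes to 67.2 kcal/mol; the calculation gives 67.0 kcal/mol: 0.2 kcal/mol off, inside the margin.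

How often such an estimate holds was counted on some computed cases of the class; for further cases it may hold less often.

B3LYP-D3(BJ)/def2-SVP puts this step's electronic barrier too low: on the same geometries ωB97M-V/def2-TZVP gives 77.5 kcal/mol.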